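The ring of reacting atoms at the saddle point of the step `C=[C:5]1C[CH:1]=[C:3](N)[N:6]1O>>C=[C:5]1C[CH:1]1/[C:3](N)=[N:6]/O` has four members: C1, C3, N6 and C5. A class here gathers steps in which the same bonds change; in this step a carbon-carbon bond forms, a carbon-nitrogen bond breaks, a carbon-nitrogen single bond becomes a double bond and a carbon-carbon double bond becomes a single bond; its fellow members are steps that start from one molecule, from two public data sets, recomputed here. In the steps of one class the same bonds change and the same ones share an atom; the members have at most 10 non-hydrogen atoms.

The reactant is a five-membered ring of four carbon atoms and one nitrogen atom; it holds the four reacting atoms and one unlabelled ring methylene carbon. N6 is the ring nitrogen: it bears a hydroxy group and is bonded to C3 and to C5. C3 carries an amino group and is joined by a double bond to C1, which bears one hydrogen. C5 carries an exocyclic methylene group. The unlabelled ring methylene carbon links C5 to C1, and these two atoms have no bond between them in the reactant. In the step, C5-C1 forms and N6-C5 breaks. N6-C3 rises to a double bond, and C3-C1 drops to a single bond. The new bond C5-C1 closes a three-membered ring of carbon atoms in the product: C1, C5 and the methylene carbon. C5 now has three carbon neighbours, and C1 bears C3 as a substituent outside the ring. C3 holds the amino group and the double bond to N6, and N6 bears the hydroxy group at the end of this open chain.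

Both barriers count from the minimum at the reactant end of the path, at B3LYP-D3(BJ)/def2-SVP, with geometries and harmonic frequencies of that level, as an ideal gas at 298.15 K and 1 atm; in this class one molecule passes through the saddle point. A free energy of activation holds more than the electronic barrier: the changes in zero-point energy and thermal enthalpy, and the entropy change times minus the temperature. This step's barrier is 69.2 kcal/mol in electronic energy and 66.0 kcal/mol in free energy: a correction of -3.2 kcal/mol. The entropy term alone comes to -0.6 kcal/mol: a single molecule keeps its translation and nearly all its rotation on the way to the saddle point. Among 194 steps of this class the correction runs from -3.4 kcal/mol to -0.6 kcal/mol in four cases of five, with -1.7 kcal/mol as its median; the step told here lies inside that range. With only the electronic barrier of a further step in hand: take off 1.7 kcal/mol, keep 1.7 kcal/mol as margin; at least four of five counted steps lay inside. Tried on this step: 69.2 kcal/mol with 1.7 kcal/mol taken off comes to 67.5 kcal/mol; the calculation gives 66.0 kcal/mol: 1.5 kcal/mol off, inside the margin.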